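Which bonds form and which break in `C=[C:6]1C[N:5](C)[CH2:10][O:2]1>>[O:2]=[CH2:10].C=[C:6]1C[N:5]1C`, the first reaction, and in `C[C:14](=[CH:4][C:13](C)(C)[CH3:8])[CH3:1]>>C[C:14]([CH:4]=[C:13](C)C)=[CH2:1].[CH4:8]`, the second reaction? I take the ring compound on the left of the first drawing to begin with, and I read the labels one at a time. N5-C6 forms. C6-O2 breaks. C10-N5 breaks. C10-O2 rises to a double bond. That is one new bond, two bonds lost and one bond that changes its order.

Now I check those four against the reactant, `C=[C:6]1C[N:5](C)[CH2:10][O:2]1`. It is a ring of five atoms. Going round, I meet O2, C6, an unlabelled methylene carbon, N5 and C10, and then I am back at O2. C6 carries a methylene group outside the ring, joined by a carbon-carbon double bond. N5 carries a methyl group and has two ring neighbours, the unlabelled methylene carbon and C10. C10 is a ring methylene carbon held between nitrogen and oxygen. O2 is the one oxygen atom, with C6 on one side and C10 on the other. The nitrogen and the oxygen are separated by C10 on one side of the ring and by two carbons on the other.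

Now the right side of the arrow. C10 and O2 stay bonded to each other and leave as formaldehyde, `[O:2]=[CH2:10]`. Everything else stays in `C=[C:6]1C[N:5]1C`. There N5 and C6 are bonded directly, and the unlabelled methylene carbon bridges them, so a ring of three atoms has closed. The methyl group on N5 and the methylene group outside the ring on C6 come through untouched. The double bond at C6 is there on both sides of the arrow. At the transition state the reacting atoms N5, C6, O2 and C10 form a ring of four atoms. What is new at the end is a three-membered ring and a carbon-oxygen double bond.

Next comes the reactant of the second reaction, `C[C:14](=[CH:4][C:13](C)(C)[CH3:8])[CH3:1]`. It is an open chain with one carbon-carbon double bond. C14 and C4 share that double bond. C14 bears two methyl groups, C1 and an unlabelled one. C4 bears one hydrogen and is bonded to C13. C13 bears three methyl groups, C8 and two unlabelled ones. That is a tert-butyl group. H1 is one of the three hydrogens on C1.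

Now the changes. C8-H1 forms. C1-H1 breaks. C13-C8 breaks. C1-C14 rises to a double bond. C14-C4 drops to a single bond. C13-C4 rises to a double bond. That is one new bond, two bonds lost and three bonds that change their order. H1 leaves C1 and ends on C8. C8 keeps its three hydrogens, takes H1 and goes off as methane, `[CH4:8]`. The remaining seven carbons are `C[C:14]([CH:4]=[C:13](C)C)=[CH2:1]`, a diene. C1 is now a methylene end on C14, and C14 keeps its unlabelled methyl group. C4 keeps its one hydrogen. C13 keeps its two unlabelled methyl groups and now carries a double bond to C4. The single bond C14-C4 joins the two double bonds of the diene. At the transition state H1, C1, C14, C4, C13 and C8 form a ring of six atoms. What is new at the end is a second carbon-carbon double bond and a molecule of methane.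

I lay the two drawings next to each other. Each has one molecule on the left of the arrow and two on the right. Each list has one bond forming and two bonds breaking. Each sets free a one-carbon molecule: formaldehyde from the ring compound, methane from the chain. The differences are plain too. The ring compound holds nitrogen and oxygen, and the chain holds carbon and hydrogen alone. The ring compound has seven heavy atoms, and the chain has eight. The ring compound opens and leaves a ring of three atoms, and the chain ends as a chain. In the first reaction every changing bond joins heavy atoms. In the second reaction two of the changing bonds run to H1. The ring of reacting atoms counts four in the first reaction and six in the second. The ring compound has its bonds to hydrogen on its methyl group and its three methylene groups. The chain has them on its five methyl groups and on C4.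

Side by side, in the second reaction a hydrogen is among the atoms whose bonds form or break, in the first reaction none is; both start from one molecule and end as more than one; the two are paired because their electronic barriers lie within 5.0 kcal/mol, their heavy atoms within three, they share no molecule and are not of one class. Both reactants are drawn neutral, and all four products are too.

Each barrier is counted from the minimum at the reactant end of the path; all stand at ωB97M-V/def2-TZVP on geometries from B3LYP-D3(BJ)/def2-SVP in the gas phase. A frequency calculation at B3LYP-D3(BJ)/def2-SVP gives the zero-point and thermal terms; the temperature is 298.15 K. From electronic energy to free energy, the first reaction's barrier in kcal/mol reads 81.4 (electronic energy), 78.2 (zero-point energy added), 78.4 (enthalpy), 78.3 (free energy, harmonic, 1 atm), 78.2 (free energy, low modes after Grimme, 1 M). The barrier of the second reaction, kind by kind, in kcal/mol: 83.6 (electronic energy), 78.3 (with zero-point energy), 78.5 (enthalpy), 78.0 (free energy, harmonic, 1 atm), 78.0 (free energy, low modes after Grimme, 1 M). From 1 atm to 1 M neither free-energy barrier moves: in each reaction one species becomes one saddle point. The low modes' treatment after Grimme moves the first reaction's barrier by -0.1 and the second's by 0.0 kcal/mol in the last step, apart from the standard state.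

In electronic energy the second reaction's barrier is the higher by 2.2 kcal/mol; in free energy (low modes after Grimme, 1 M) the two lie within 1.0 kcal/mol of each other: the gap has closed to within that mark. Zero-point energy changes the first reaction's barrier less the second's by +2.1, the step to enthalpy by 0.0, the step to free energy by +0.4 and the last step by -0.1 kcal/mol: +2.4 kcal/mol in all, from -2.2 kcal/mol in electronic energy to +0.2 kcal/mol in free energy (low modes after Grimme, 1 M); a plus raises the first reaction's barrier against the second's. No other step moves the gap as far as zero-point energy does; among pairs of this kind (a hydrogen at the changing bonds in one reaction alone; both from one molecule to more than one) drawn as this one is, computed alike, in which one step leads at all, it is that step in 81 of every 100. Adding zero-point energy moves the second reaction's barrier by -5.3 and the first reaction's by -3.2 kcal/mol: the second reaction's step is the lower by 2.1 kcal/mol.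

C1-H1 is a bond of the methyl group C1, which stands on the doubly bonded carbon C14 in the chain of the second reaction. The first reaction has nine modes above 2,500 cm-1 in the reactant and nine at the saddle point; the second has sixteen and fifteen; in both the first count equals the number of bonds to hydrogen atoms; C1-H1, the one bond to hydrogen that breaks in the second reaction, stands beside one such mode that is missing at its saddle point; the first reaction has no bond to hydrogen that breaks and keeps every such mode. Both reactants bear methyl groups, and I sort the stretches of their bonds to hydrogen from everything else: the modes above 2,500 cm-1 move the first reaction's barrier by -0.2 and the second's by -4.2 kcal/mol: the second reaction's part is the lower by 4.0 kcal/mol; all other modes together move the first's by -3.0 and the second's by -1.1 kcal/mol. For my own pair, as in 82 of 100 pairs of this kind, the reaction with a hydrogen among the atoms whose bonds form or break has the lower zero-point step; this share is counted over all pairs of the kind, and asks only which zero-point step is the lower. Stretches of bonds to hydrogen make up the modes above 2,500 cm-1; the second reaction's saddle point has one such stretch fewer than the reactant, that of the bond to hydrogen that breaks, and that stretch's zero-point energy comes off the barrier; of the 4.0 kcal/mol that the modes above 2,500 cm-1 put between the two zero-point steps, all other modes together take back 1.9 kcal/mol.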